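What happens to the bonds in this step, and how should I read its barrier?

Let us start with what is drawn at the reacting atoms in `C=[CH:9][CH2:5][CH:4](OC)[N:2](C)C>>C=[CH:9][N:2](C)C.CO[CH:4]=[CH2:5]`. C4 carries a methoxy group, one hydrogen and the nitrogen N2, which bears two methyl groups; next to C4 stands the methylene carbon C5, and C5 is bonded to C9, the inner carbon of a terminal vinyl group. Sorted by what happens to the bonds, this step stands with steps that start from one molecule, from two public data sets, recomputed at one level, in which likewise a carbon-nitrogen bond forms, a carbon-carbon bond breaks, a carbon-nitrogen bond breaks and a carbon-carbon single bond becomes a double bond. For the class it counts which bonds change and which of them share an atom, nothing else in the molecule; no member has more than 10 non-hydrogen atoms.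

Now take the labels one at a time through this single reactant. One new bond forms: N2-C9, from the nitrogen to the vinyl carbon. Two bonds break: C5-C9, which joins the vinyl carbon to the methylene, and C4-N2, which ties the nitrogen to the carbon with the methoxy group. C4-C5 rises to a double bond. At the saddle point the reacting atoms N2, C4, C5 and C9 form a ring of four atoms. The products are two molecules: dimethyl vinyl amine, whose nitrogen N2 now bears C9, and methyl vinyl ether, whose C4 bears the methoxy group and a double bond to C5.

Measured from the minimum at the reactant end of the path, the two barriers share one level, B3LYP-D3(BJ)/def2-SVP in the gas phase, which also gave geometries and harmonic frequencies; in this class one molecule passes through the saddle point. The energy that vibrations keep at absolute zero, the zero-point energy, differs between starting point and saddle point: that difference is added to the electronic barrier. In electronic energy the barrier is 75.0 kcal/mol, with zero-point energy 73.1 kcal/mol: this step's correction comes to -1.9 kcal/mol. 387 steps counted for the class: a median correction of -2.6 kcal/mol, four in five between -3.4 kcal/mol and -1.6 kcal/mol; this step's correction lies inside that range. With only the electronic barrier of a further step in hand: take off 2.6 kcal/mol, keep 1.0 kcal/mol as margin; at least four of five counted steps lay inside. Checked on this step itself: 72.4 kcal/mol from the rule, 73.1 kcal/mol from the calculation, a distance of 0.7 kcal/mol, inside the margin.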